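What sits on the sulfur in `CC[S@:6](=O)CC(=O)OC`? S6 carries an ethyl group, one doubly bonded oxygen, and a methylene that leads on to a methyl ester. And what sits at the reacting end of `C[C:2](=[O:7])[O:9][OH:3]`? C2 bears a methyl group and the doubly bonded O7, and from C2 a chain runs through O9 to O3, which carries H3. Now you can take the whole step as drawn: `CC[S@:6](=O)CC(=O)OC.C[C:2](=[O:7])[O:9][OH:3]>>CC[S@:6](=O)(CC(=O)OC)=[O:3].C[C:2]([OH:7])=[O:9]`.

As drawn, from left to right, this step is an oxidation of a sulfoxide to a sulfone by a peracid. The barrier is computed for the neutral sulfoxide and the neutral peracid in the gas phase, so it gives no rate, and this step alone does not show how a sulfoxide compares with its sulfide.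

Which bonds change? At the sulfur, the S6-O3 bond forms, and the O3-O9 bond breaks. The O3-H3 bond breaks as well, and the H3-O7 bond forms. Between the carbon and its two oxygens, C2-O7 drops to a single bond and O9-C2 rises to a double bond. What is new in the products? S6 now bears a second doubly bonded oxygen, O3, and C2 now bears a hydroxyl group made of O7 and the former H3, next to its double bond to O9.

Counted from the separated molecules: electronic energies, gas phase, geometries from B3LYP-D3(BJ)/def2-SVP throughout. This step's barrier reads 6.7 kcal/mol at B3LYP-D3(BJ)/def2-SVP and 18.2 kcal/mol at ωB97M-V/def2-TZVP, a move by +11.5 kcal/mol. The class's own record, 44 steps computed alike: a median move of +11.9 kcal/mol, eight of ten from +11.0 kcal/mol to +13.0 kcal/mol: this step lies inside that span. Take the barrier at B3LYP-D3(BJ)/def2-SVP of a next step computed alike and add the median of its class; the barrier at ωB97M-V/def2-TZVP should lie within 1.1 kcal/mol of that: of the steps counted, eight of ten or more bear that out. If nothing is added, this step's barrier at B3LYP-D3(BJ)/def2-SVP is 11.5 kcal/mol off the one at ωB97M-V/def2-TZVP; the sum with the median, 18.6 kcal/mol, is 0.4 kcal/mol off, within the allowance. This step is itself among the 44 steps counted.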